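I read the drawing and nothing else yet: `C[c:3]1[cH:6][cH:1]c(=O)o[cH:9]1.Br[C:4]#[CH:2]>>C[C:3]1=[CH:6][C@H:1]2C(=O)O[C@@H:9]1[CH:2]=[C:4]2Br`. C3 carries the methyl group. C9 is its neighbour on one side and is bonded to the ring oxygen. C6 is its neighbour on the other side and carries a hydrogen. C1 comes after C6 and is bonded to the carbonyl carbon of the ester group. On the other molecule, C4 carries the bromine and C2 carries a hydrogen. Two bonds form: C1-C4 and C9-C2. On the right, C6-C3 is drawn double, C1-C6 and C3-C9 are drawn single, and C4-C2 is drawn double where the left side has it triple.

As drawn, from left to right, this step is a Diels-Alder reaction of a 2-pyrone with an alkyne.

Now the forecaster's reasoning, which came from these structures alone. The forecaster reasoned that the ring would give up its stabilization in this step and that bromine would activate the alkyne only mildly. The forecaster expected a costly step. It reasoned, mistakenly, that C9 would be the electron-rich end of the ring's four-carbon stretch and that C1 would be the electron-poor end; the ring oxygen and the carbonyl group in fact make it the other way round. It expected the open carbon C2 to pair with C9. The forecaster expected C9-C2 to change before C1-C4. It expected a single passage over one saddle point, with no intermediate and no separate second event. It expected the transition state to stand central between the two ends of the path.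

I turn to the calculation. I fix the terms. What follows is electronic energy at B3LYP-D3(BJ)/def2-SVP in the gas phase wherever nothing else is named, with each barrier counted from the complex of the two partners. The bond orders are of Wiberg's kind, in the IAO basis and the charges are IAO charges.

I look at C1 and C4, and at C9 and C2. At 1% of the stretch of the path in which the bonds change the electronic energy at B3LYP-D3(BJ)/def2-SVP in the gas phase is 12.6 kcal/mol above the complex of the two partners, with C1-C4 at 2.73 Å (bond order 0.05), C9-C2 at 2.56 Å (0.06).

Where does the transition state lie? The transition state comes at 36% of the stretch of the path in which the bonds change. The same four atoms are my next stop. At 36% of the stretch of the path in which the bonds change the electronic energy at B3LYP-D3(BJ)/def2-SVP in the gas phase is 23.0 kcal/mol above the complex of the two partners, with C1-C4 at 2.36 Å (bond order 0.26), C9-C2 at 2.19 Å (0.34).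

How high is the barrier? The calculation gives a barrier of 26.3 kcal/mol in electronic energy above the complex of the two partners at ωB97M-V/def2-TZVP//B3LYP-D3(BJ)/def2-SVP in the gas phase. Along the path itself I read a barrier of 23.0 kcal/mol in electronic energy above the complex of the two partners at B3LYP-D3(BJ)/def2-SVP in the gas phase. The blind forecast of 27.0 kcal/mol for the barrier in electronic energy above the complex of the two partners at B3LYP-D3(BJ)/def2-SVP in the gas phase was 4.0 kcal/mol too high.

On the place of the saddle point: the blind forecast that the transition state would be central does not hold: judged by how far the bond changes have come at the transition state, 30% on average (under 40% early, over 60% late), the transition state is early; the per cent of the stretch says where it lies on the way, which is another measure.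

As for the shape of the path, the blind forecast that the path would run in one stage holds: the path runs in one stage.

How do C1-C4 and C9-C2 run along the stretch? C1-C4 reaches half of its change at 53% of the stretch of the path in which the bonds change. C9-C2 reaches half of its change at 46% of that stretch. The blind forecast that C9-C2 would change before C1-C4 along the path has the numbers leaning in its favour: they put C9-C2 ahead, though not by enough on every measure for a firm call.

I stay at the saddle point. At 36% of the stretch of the path in which the bonds change the path is not yet at its end: the energy there lies 63.4 kcal/mol above the minimum at the product end of the path. The calculation finds a reaction energy in electronic energy between the minima at the two ends of the path at B3LYP-D3(BJ)/def2-SVP in the gas phase that comes to -40.4 kcal/mol.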